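How far have the bonds of this step travelled by the time the system reaches its transition state, and what does the crossing cost? The reaction as drawn is `C1C[C:1](=[O+:3][O-:8])C1.CC(=O)C(C)(C)[SH:4]>>CC(=O)C(C)(C)[S:4][C:1]1([O:3][OH:8])CCC1`. The step drawn here, read from left to right, is an addition of the S-H bond of a single thiol molecule across a carbonyl oxide, computed in the gas phase. Partner A is `[O-:8][O+:3]=[C:1]1CCC1`, which bears C1, O3 and O8, and partner B is `CC(=O)C(C)(C)[SH:4]`, which bears S4 and H4.

Partner A carries a ring of four carbons. Within it, C1 is doubly bonded to O3, and O3, with a formal positive charge, carries O8, with a formal negative charge. In partner B, S4 holds H4 and is bonded to a carbon bearing two methyl groups and an acetyl group. Reading the two sides of the arrow, C1-S4 forms, O8-H4 forms and S4-H4 breaks, while C1-O3 drops to a single bond. Two things stay open: does the path pass through an intermediate, and how long are these bonds at the saddle point?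

The path runs in one stage. The optimised transition state has 2.70 Å for C1-S4 and 1.49 Å for O8-H4 and 1.48 Å for S4-H4 at the transition state. For comparison, the path begins with S4-H4 at 1.38 Å at the reactant end of the path. Which motion carries the system across? The calculation finds a single imaginary frequency of 403i cm-1. In that mode, O8-H4 makes up 70% of the stretching of the three forming and breaking bonds in the imaginary mode, and S4-H4 makes up 24% of the stretching of the three forming and breaking bonds in the imaginary mode.

How far has each bond come? Here the bond orders are of Wiberg's kind, in the IAO basis and the charges are IAO charges, at B3LYP-D3(BJ)/def2-SVP. C1-S4 has made 21% of its change in bond order at the transition state, O8-H4 has made 24% of its change in bond order, and S4-H4 has made 23% of its change in bond order. Along the path O8-H4 and S4-H4 change together, and the transition state is early. Which partner gives electrons on the way to this point? Partner A has given up 0.03 e of charge at the transition state, and partner B has taken up 0.03 e of charge at the transition state.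

How high is the crossing? From here on, energies are given in electronic energy at ωB97M-V/def2-TZVP//B3LYP-D3(BJ)/def2-SVP in the gas phase and a barrier is counted from the complex of the two partners, unless something else is named. The calculation gives a 4.1 kcal/mol barrier at ωB97M-V/def2-TZVP//B3LYP-D3(BJ)/def2-SVP in the gas phase, in electronic energy, above the complex of the two partners. What does it cost to bend each partner into its shape at the saddle point? The electronic distortion energy of partner A at B3LYP-D3(BJ)/def2-SVP in the gas phase, 7.7 kcal/mol, and that of partner B, 7.4 kcal/mol, are about the same. Set beside these costs is an electronic interaction energy of -29.4 kcal/mol between the two distorted partners at the transition state at B3LYP-D3(BJ)/def2-SVP in the gas phase. Where does the step end? The path closes with a -34.8 kcal/mol reaction energy at ωB97M-V/def2-TZVP//B3LYP-D3(BJ)/def2-SVP in the gas phase, in electronic energy, between the minima at the two ends of the path.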